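A: Here is the step as drawn: `CC(C)(C)O[C:4]([CH2:8][CH2:9][CH:3]=[CH2:2])=[CH2:7]>>CC(C)(C)O[C:4](=[CH2:8])[CH2:7][CH2:2][CH:3]=[CH2:9]`. On seeing it, the forecaster thought of a sigmatropic shift of a hexadiene chain. C9-C8 breaks, C2-C7 forms, and the two double bonds each move over by one position.

B: And the two ends of the arrow?

A: The plain structure on the left is `C=CCCC(=C)OC(C)(C)C`, on the right `C=CCCC(=C)OC(C)(C)C`. The forecaster reasoned that a rearrangement leading back to the same compound should have its saddle point midway along the path. It expected the two partial bonds to be close to each other in length.

B: What did it make of the tert-butoxy group?

A: The group stands on C4, the middle carbon of the allyl unit C7, C4, C8. The forecaster argued that radical-like character would build up at that position. It reasoned that the oxygen would stabilise that character, so the barrier should come down somewhat and the partial bonds should tighten.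

B: The reacting atoms make a ring of six in the boat form. How did that enter?

A: The forecaster assumed that the boat would cost extra energy over a chair, and that it would stretch the partial bonds a little. It expected the barrier to be a chair value plus that penalty. For the lengths it guessed that the forming bond would be marginally the longer of the two.

B: Then the geometry. What does the optimised saddle point show for the new bond?

A: It has C2-C7 at 2.15 Å at the transition state, against C2-C7 at 1.54 Å at the product end of the path. On that distance, the blind forecast of 2.05 Å for C2-C7 at the transition state was 0.10 Å too short, which counts as a hit.

B: And the bond that is given up?

A: That one begins as C9-C8 at 1.54 Å at the reactant end of the path, and the saddle point has C9-C8 at 2.12 Å at the transition state. The forecast of 2.02 Å for C9-C8 was 0.10 Å too short, which counts as a hit.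

B: Is it a true saddle point, and what moves in it?

A: The structure carries a single imaginary frequency of 512i cm-1. Within that mode, of the stretching of the two forming and breaking bonds in the imaginary mode, C2-C7 makes up 52%.

B: How far along are the bonds? Say what you mean by bond order.

A: A definition beforehand: by bond order is meant the Wiberg bond order in the IAO basis, by charge the IAO charge, at B3LYP-D3(BJ)/def2-SVP. With that, C2-C7 stands at 45% of its change in bond order at the transition state, and C9-C8 stands at 53% of its change in bond order. The calculation also finds that the two forming and breaking bonds have made 49% of their change in bond order on average.

B: So where does the saddle point sit?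

A: Regarding its place on the path, the blind forecast that the transition state would be central holds: this is a central transition state.

B: What remains is the energy. What is your convention?

A: For the energies, what follows is electronic energy at B3LYP-D3(BJ)/def2-TZVP on geometries from B3LYP-D3(BJ)/def2-SVP in the gas phase wherever nothing else is named, with each barrier counted from the minimum at the reactant end of the path. Between the ends the calculation gives a reaction energy of -2.2 kcal/mol in electronic energy between the minima at the two ends of the path at B3LYP-D3(BJ)/def2-TZVP//B3LYP-D3(BJ)/def2-SVP in the gas phase.

B: And the climb?

A: The boat saddle point stands behind a 37.1 kcal/mol barrier in electronic energy above the minimum at the reactant end of the path at B3LYP-D3(BJ)/def2-TZVP//B3LYP-D3(BJ)/def2-SVP in the gas phase. For this height, the blind forecast of 38.0 kcal/mol for the barrier in electronic energy above the minimum at the reactant end of the path at B3LYP-D3(BJ)/def2-TZVP//B3LYP-D3(BJ)/def2-SVP in the gas phase was 0.9 kcal/mol too high, which counts as a hit.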